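In `CC[C:3]([CH:9]=[CH2:7])=[CH2:8].C[C:1](C)=[CH:4][N+](=O)[O-]>>CC[C:3]1=[CH:9][CH2:7][C@@H:4]([N+](=O)[O-])[C:1](C)(C)[CH2:8]1`, C3 carries an ethyl group and stands between C8 and C9. C8 is a methylene end joined to C3 by a double bond, and C9 bears one hydrogen and is doubly bonded to the methylene end C7. On the other molecule, C1 carries two methyl groups and is doubly bonded to C4, which bears one hydrogen and the nitro group. C7 and C8 each carry two hydrogens; C1 carries none.

Which bonds must change on the way to the product? Two bonds form, C7-C4 and C8-C1. C3-C8 drops to a single bond, C7-C9 drops to a single bond, C4-C1 drops to a single bond, and C9-C3 rises to a double bond. The product as drawn has a six-membered carbon ring, with the nitro group on C4, the two methyl groups on C1 and the ethyl group on C3.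

As drawn, from left to right, this step is a Diels-Alder reaction.

On which structures do the energies rest? The saddle point and the minima on both sides were optimised at B3LYP-D3(BJ)/def2-SVP, and every other level here is a single point on those structures. At the saddle point the reacting atoms form a ring of six atoms, and the transition state is endo with respect to the nitro group. Two questions are open: how high is the barrier, and how far does its number differ from level to level?

Unless something else is named, barriers are counted from the separated molecules and given in electronic energy, in the gas phase, at B3LYP-D3(BJ)/def2-SVP. For the climb to the saddle point the calculation gives a 13.7 kcal/mol barrier at B3LYP-D3(BJ)/def2-SVP in the gas phase, in electronic energy, above the separated molecules. The step as a whole comes with a -47.2 kcal/mol reaction energy at B3LYP-D3(BJ)/def2-SVP in the gas phase, in electronic energy, between the separate, relaxed molecules of the two sides.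

What does another basis set give on these structures? Take B3LYP-D3(BJ)/6-31G(d) next. Its single points yield a 13.1 kcal/mol barrier at B3LYP-D3(BJ)/6-31G(d)//B3LYP-D3(BJ)/def2-SVP in the gas phase, in electronic energy, above the separated molecules. For the whole step they yield a -46.8 kcal/mol reaction energy at B3LYP-D3(BJ)/6-31G(d)//B3LYP-D3(BJ)/def2-SVP in the gas phase, in electronic energy, between the separate, relaxed molecules of the two sides. From B3LYP-D3(BJ)/def2-SVP to B3LYP-D3(BJ)/6-31G(d)//B3LYP-D3(BJ)/def2-SVP the barrier, counted from the separated molecules, moves by 0.6 kcal/mol: the two values count as about the same; both barriers are in electronic energy in the gas phase.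

And at B3LYP-D3(BJ)/def2-TZVP? The climb now stands at a 17.8 kcal/mol barrier at B3LYP-D3(BJ)/def2-TZVP//B3LYP-D3(BJ)/def2-SVP in the gas phase, in electronic energy, above the separated molecules. The whole step comes out with a -38.9 kcal/mol reaction energy at B3LYP-D3(BJ)/def2-TZVP//B3LYP-D3(BJ)/def2-SVP in the gas phase, in electronic energy, between the separate, relaxed molecules of the two sides. From B3LYP-D3(BJ)/def2-SVP to B3LYP-D3(BJ)/def2-TZVP//B3LYP-D3(BJ)/def2-SVP the barrier, counted from the separated molecules, rises by 4.1 kcal/mol; both barriers are in electronic energy in the gas phase.

What remains is a change of functional, with the basis set of that last level kept. How high is the barrier at PBE0-D3(BJ)/def2-TZVP? The calculation arrives at a 15.7 kcal/mol barrier at PBE0-D3(BJ)/def2-TZVP//B3LYP-D3(BJ)/def2-SVP in the gas phase, in electronic energy, above the separated molecules. Beside it stands a -50.0 kcal/mol reaction energy at PBE0-D3(BJ)/def2-TZVP//B3LYP-D3(BJ)/def2-SVP in the gas phase, in electronic energy, between the separate, relaxed molecules of the two sides. From B3LYP-D3(BJ)/def2-SVP to PBE0-D3(BJ)/def2-TZVP//B3LYP-D3(BJ)/def2-SVP the barrier, counted from the separated molecules, rises by 2.0 kcal/mol; both barriers are in electronic energy in the gas phase.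

Then M06-2X/def2-TZVP: what number belongs to it? Its single points yield a 19.9 kcal/mol barrier at M06-2X/def2-TZVP//B3LYP-D3(BJ)/def2-SVP in the gas phase, in electronic energy, above the separated molecules. For the whole step there is a -46.5 kcal/mol reaction energy at M06-2X/def2-TZVP//B3LYP-D3(BJ)/def2-SVP in the gas phase, in electronic energy, between the separate, relaxed molecules of the two sides. From B3LYP-D3(BJ)/def2-SVP to M06-2X/def2-TZVP//B3LYP-D3(BJ)/def2-SVP the barrier, counted from the separated molecules, rises by 6.2 kcal/mol; both barriers are in electronic energy in the gas phase.

One level is left, ωB97M-V/def2-TZVP. On the same structures it yields a 20.4 kcal/mol barrier at ωB97M-V/def2-TZVP//B3LYP-D3(BJ)/def2-SVP in the gas phase, in electronic energy, above the separated molecules. The step as a whole comes with a -49.0 kcal/mol reaction energy at ωB97M-V/def2-TZVP//B3LYP-D3(BJ)/def2-SVP in the gas phase, in electronic energy, between the separate, relaxed molecules of the two sides. From B3LYP-D3(BJ)/def2-SVP to ωB97M-V/def2-TZVP//B3LYP-D3(BJ)/def2-SVP the barrier, counted from the separated molecules, rises by 6.7 kcal/mol; both barriers are in electronic energy in the gas phase.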